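How high is the barrier for opening this ring, and what exactly does that number mean?

Start with the drawing: `N#CC[C@@H:9]1[C:2](=O)[CH:8]=[C:4]1Cl>>N#CC/[CH:9]=[C:4](\Cl)[CH:8]=[C:2]=O`. On the left the four-membered ring holds C2, C8, C4 and C9. C2 carries the carbonyl oxygen and C4 carries the chlorine. C8 bears a hydrogen, and C9 bears a hydrogen and the cyanomethyl group, whose cyano group stands one carbon away from the ring. Going across the arrow, C2-C9 breaks, C2-C8 rises to a double bond, C4-C9 rises to a double bond and C8-C4 drops to a single bond. As drawn, from left to right, this step is an electrocyclic ring opening of a cyclobutenone to a vinylketene.

What would one expect from the structures alone? The forecaster reasoned that opening the four-membered ring would release energy. It reasoned that turning a conjugated enone into a ketene would cost energy, and it judged that the two effects would nearly cancel. The chlorine on C4 should help slightly as part of a conjugated system in the product. The forecaster argued that the cyano group would offer little help at the saddle point, so the barrier should sit close to that of the same ring without the side chain. It expected the opening to end slightly uphill.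

Now the figures need a convention. Energies are given in electronic energy at ωB97M-V/def2-TZVP//B3LYP-D3(BJ)/def2-SVP in the gas phase, unless something else is named, and a barrier is counted from the reactant at its lowest located minimum. For this ring opening, the calculation arrives at a barrier of 25.9 kcal/mol in electronic energy above the reactant at its lowest located minimum at ωB97M-V/def2-TZVP//B3LYP-D3(BJ)/def2-SVP in the gas phase. The blind forecast of 27.0 kcal/mol for the barrier in electronic energy above the reactant at its lowest located minimum at ωB97M-V/def2-TZVP//B3LYP-D3(BJ)/def2-SVP in the gas phase came out 1.1 kcal/mol too high, which counts as a hit.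

That is one number for one saddle point, and your question has a second layer. Next the level of theory changes while the structures stay put. The barrier in electronic energy above the reactant at its lowest located minimum in the gas phase, always with the saddle point and the minima on both sides as optimised at B3LYP-D3(BJ)/def2-SVP, comes to 22.6 kcal/mol at B3LYP-D3(BJ)/def2-SVP, 26.5 kcal/mol at M06-2X/6-31G(d), 26.7 kcal/mol at ωB97X-D/6-311+G(d,p) and 25.9 kcal/mol at ωB97M-V/def2-TZVP. Taken as a shift, going from B3LYP-D3(BJ)/def2-SVP to M06-2X/6-31G(d)//B3LYP-D3(BJ)/def2-SVP, in electronic energy in the gas phase, raises the barrier, counted from the reactant at its lowest located minimum, by 3.9 kcal/mol. In the same way, going from B3LYP-D3(BJ)/def2-SVP to ωB97X-D/6-311+G(d,p)//B3LYP-D3(BJ)/def2-SVP, in electronic energy in the gas phase, raises the barrier, counted from the reactant at its lowest located minimum, by 4.1 kcal/mol.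

The last question is where the step leads. The path ends with a 0.1 kcal/mol reaction energy in electronic energy between the minima at the two ends of the path at ωB97M-V/def2-TZVP//B3LYP-D3(BJ)/def2-SVP in the gas phase. The same two ends carry a -1.6 kcal/mol reaction energy in electronic energy between the minima at the two ends of the path at B3LYP-D3(BJ)/def2-SVP in the gas phase. The two sides show a -1.6 kcal/mol reaction energy in electronic energy between the separate, relaxed molecules of the two sides at ωB97M-V/def2-TZVP//B3LYP-D3(BJ)/def2-SVP in the gas phase. The blind forecast of 5.0 kcal/mol for the reaction energy in electronic energy between the separate, relaxed molecules of the two sides at ωB97M-V/def2-TZVP//B3LYP-D3(BJ)/def2-SVP in the gas phase came out 6.6 kcal/mol too high.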